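`C[CH:1]=[CH2:8].C[C:4](O)([OH:3])[CH3:5]`

Two bonds have to be made here, C1-C5 and C8-H3, and two have to be broken, C5-C4 and H3-O3, in this reaction: `C[CH:1]=[CH2:8].C[C:4](O)([OH:3])[CH3:5]>>C[C:4](O)=[O:3].C[CH:1]([CH3:8])[CH3:5]`.

What changes in this step is this: a carbon-carbon bond forms, a carbon-hydrogen bond forms, a carbon-carbon bond breaks, a hydrogen-oxygen bond breaks, a carbon-oxygen single bond becomes a double bond and a carbon-carbon double bond becomes a single bond; the class of this step holds steps that start from two molecules, taken from a public data set and computed anew, that share one pattern of such changes with it. For the class it counts which bonds change and which of them share an atom, nothing else in the molecules; no member has more than 10 non-hydrogen atoms.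

What are the two molecules on the left? One is propene, in which C1 and C8 share the double bond. C8 is the methylene end and bears two hydrogens; C1 bears one hydrogen and a methyl group. The other is propane-2,2-diol, where a single carbon, C4, bears two methyl groups and two hydroxyl groups. C5 is one of those methyl carbons, and O3 with its hydrogen H3 is one of those hydroxyl groups.

What does each new bond take from the diol? C8-H3 forms, and its hydrogen is the one of H3-O3, which breaks. C1-C5 forms, and its carbon C5 is the one of C5-C4, which breaks. In the same step, C1-C8 drops to a single bond and C4-O3 rises to a double bond. At the saddle point the reacting atoms form a ring of six atoms.

What is new on the right? The molecule at C4 is acetic acid: C4 bears O3 by a double bond, its hydroxyl group and one methyl group. The molecule at C1 is isobutane: C1 bears three methyl groups, C5 and C8 among them, and one hydrogen.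

Both barriers count from the separated molecules, at B3LYP-D3(BJ)/def2-SVP in the gas phase, with geometries and harmonic frequencies of that level; in this class two molecules meet at the saddle point. At absolute zero the vibrations still hold energy, the zero-point energy; its change up to the saddle point corrects the electronic barrier. The electronic barrier of this step, 72.4 kcal/mol, becomes 69.1 kcal/mol with zero-point energy: the correction amounts to -3.3 kcal/mol. Counted over 67 of the class's steps, the correction has a median of -2.2 kcal/mol; the middle four fifths reach from -3.3 kcal/mol to -1.3 kcal/mol; the step told here lies at the lower end of that range. For a further step of the class: its electronic barrier less 2.2 kcal/mol, margin 1.1 kcal/mol: enough in at least four of five counted steps. What the median correction gives here, 70.2 kcal/mol, misses the computed 69.1 kcal/mol by 1.1 kcal/mol: inside the margin. B3LYP-D3(BJ)/def2-SVP puts this step's electronic barrier too low: on the same geometries ωB97M-V/def2-TZVP gives 84.2 kcal/mol.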